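`O=c1o[cH:6][cH:3][cH:4][cH:1]1.C/[CH:9]=[CH:7]/C>>C[C@@H:9]1[C@H:1]2C(=O)O[C@H:6]([CH:3]=[CH:4]2)[C@H:7]1C`

`O=c1o[cH:6][cH:3][cH:4][cH:1]1.CS(=O)(=O)/[CH:9]=[CH:7]/C>>CS(=O)(=O)[C@H:9]1[C@@H:1]2C(=O)O[C@@H:6]([CH:3]=[CH:4]2)[C@@H:7]1C`

The pair shown is made of two reactions of a single class: from left to right as drawn, a Diels-Alder reaction of a 2-pyrone with an alkene each time.

The methyl member and the methylsulfonyl member share the same left-hand molecule, the pyrone with its ring carbons C1, C4, C3 and C6. Each pairs it with an alkene whose double bond joins C9 and C7, with a methyl group on C7. The right-hand side of each is one bridged bicyclic molecule in place of the two on the left. It has two bonds that the left-hand side lacks: C1-C9 forms, and C6-C7 forms. No link between two atoms is gone, but three double bonds are: C1-C4 drops to a single bond, C3-C6 drops to a single bond, and C9-C7 drops to a single bond. C4-C3 rises to a double bond. The ring oxygen and the carbonyl carbon of the pyrone now make a bridge between C6 and C1. The one group that is changed stands on C9: a methyl group in the methyl member, and a methylsulfonyl group, attached through sulfur, in the methylsulfonyl member. On the left-hand side it sits directly on the alkene carbon C9, an atom whose bonds change. On the right-hand side it sits on that same atom, now a ring carbon joined to C1 by the new bond.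

The same structures, those optimised at B3LYP-D3(BJ)/def2-SVP, are used at both levels; right-hand side less left-hand side, taken between the separate, relaxed molecules of the two sides: that is either member's reaction energy; lower means more negative or less positive, and a lower member is named only where the two differ by more than 1.0 kcal/mol; only the level changes; the reaction energies stay electronic and in the gas phase.

At B3LYP-D3(BJ)/def2-SVP, -25.1 kcal/mol is computed as the reaction energy of the methyl member, -29.1 kcal/mol as that of the methylsulfonyl member, so that the methylsulfonyl member lies 4.0 kcal/mol lower.

Taken at ωB97M-V/def2-TZVP, the reaction energy is -30.3 kcal/mol in the methyl member's case and -30.8 kcal/mol in the methylsulfonyl member's: too close to call, the difference being 0.5 kcal/mol.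

The difference, the methylsulfonyl member's reaction energy less the methyl member's, is what a formal exchange would cost or give: the methylsulfonyl member's reaction forwards together with the methyl member's backwards.

Between B3LYP-D3(BJ)/def2-SVP and ωB97M-V/def2-TZVP the shifts in reaction energy are -5.2 kcal/mol for the methyl member, -1.7 kcal/mol for the methylsulfonyl member: the difference goes from -4.0 kcal/mol to -0.5 kcal/mol, a change of 3.5 kcal/mol.

In this class, where 178 pairs of 125 reactions are counted, by size, reaction energies shift by 5.2 kcal/mol in the median and differences change by 0.6 kcal/mol; eight in ten differences change by no more than 1.3 kcal/mol; a lower member can be named at B3LYP-D3(BJ)/def2-SVP in 124 pairs: at ωB97M-V/def2-TZVP the same member is lower in 101, the other in none, and the call is too close in 23; this pair was itself counted.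

If the pair is a new one of this class, take the difference as it stands at B3LYP-D3(BJ)/def2-SVP and use that value at ωB97M-V/def2-TZVP: eight pairs out of ten stay within 1.3 kcal/mol; the ranking is kept in 101 of 124 ranked pairs; for a single reaction energy the median shift is 5.2 kcal/mol, two times the difference's 0.6 kcal/mol or more; what is measured is the change of level, not the error of either level.

Held against that rule, this pair's difference changes by 3.5 kcal/mol, outside the rule's 1.3 kcal/mol; at B3LYP-D3(BJ)/def2-SVP the lower reaction energy belongs to the methylsulfonyl member; at ωB97M-V/def2-TZVP the call is too close.

How often such an estimate holds was counted on some computed cases of the class; for further cases it may hold less often.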